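The ring in which the bonds change holds six atoms at the transition state of `c1cc([C@H:5]([O:1][CH:3]=[CH2:4])[CH:6]=[CH2:9])co1>>c1cc(/[CH:5]=[CH:6]\[CH2:9][CH2:4][CH:3]=[O:1])co1`: O1, C3, C4, C9, C6 and C5, in the shape of a chair. In the reactant as drawn, the same atoms form an open chain, and the molecule is an allyl vinyl ether. C3 and C4 are the vinyl group on O1, O1 stands on C5, and C5 carries C6 and C9 as a second vinyl group. C5 also bears a hydrogen and a furan ring, and it is a stereocentre as drawn. None of the furan atoms carries a label, and that five-membered ring is drawn intact on both sides of the arrow.

C4 and C9 are the methylene ends of the two vinyl groups, and C4-C9 forms. Across the chain from this new bond, O1-C5 breaks. One bond thus forms and one breaks, and the other four bonds at these atoms change their order. C3-O1 rises to a double bond, and C4-C3 drops to a single bond. C5-C6 rises to a double bond, and C6-C9 drops to a single bond. All six changes belong to the same step.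

The product `[O:1]=[CH:3][CH2:4][CH2:9]/[CH:6]=[CH:5]\c1ccoc1` is an open-chain aldehyde. O1 has two carbon neighbours in the reactant, C3 and C5, and one in the product, C3, where it is the carbonyl oxygen. C4 and C9 are now two methylene groups in a row, and C5 and C6 are the alkene carbons, with the furan ring on C5. C5 is a stereocentre no longer, and the new alkene is drawn Z, with the furan ring and C9 on the same side.

How high is the saddle point between these two structures? Energies are electronic, at B3LYP-D3(BJ)/def2-SVP; the barrier is counted from the minimum at the reactant end of the path; each number in a solvent rests on single points at the gas-phase geometries and is set against the gas phase; 0.5 kcal/mol or less counts as about the same. The calculation finds a barrier of 22.6 kcal/mol in the gas phase for this step. The conductor-like model lowers the barrier by 0.8 kcal/mol in acetonitrile and lowers it by 0.4 kcal/mol in toluene: the second counts as about the same as in the gas phase. SMD lowers the barrier by 0.8 kcal/mol in acetonitrile and lowers it by 0.8 kcal/mol in toluene. For each solvent the two continuum models, the conductor-like one and SMD, give barriers within 0.5 kcal/mol of each other. By charge is meant the IAO charge. The labelled atoms are O1, the oxygen of the ether and then of the aldehyde, C3 and C4 of the vinyl group on that oxygen, and C5, C6 and C9 of the allyl unit; at them C4-C9 forms, O1-C5 breaks, C3-O1 and C5-C6 rise to double bonds, and C4-C3 and C6-C9 drop to single bonds. Signs aside, the labelled atoms bear about as much charge at the transition state as at the reactant end of the path. Of every 100 steps computed alike whose labelled atoms bear about as much charge, signs aside, at the transition state, acetonitrile in the conductor-like model lowers the barrier in 55, leaves it about the same in 33 and raises it in 12: this step is one of the 55 with the lower barrier; in SMD acetonitrile lowers this step's barrier.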